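Read from the drawing, `CC(=O)O[C:4](=[CH2:5])[CH2:3][N+:2](C)(C)[O-:8]>>CC(=O)O[C:4]([CH2:5][O:8][N:2](C)C)=[CH2:3]` has an acetoxy group on the alkene carbon C4, which is the middle atom of a three-carbon allyl unit, and two methyl groups on N2. The step drawn here, read from left to right, is a [2,3]-Meisenheimer rearrangement of an allylic amine oxide. On the left stands the amine oxide, a molecule that is neutral overall and carries a formal positive charge on N2 and a formal negative charge on O8. Its nitrogen is tied to the allyl unit through C3, a methylene carbon, and C5 is the methylene end of the double bond to C4. On the right stands an uncharged, open-chain ether of a hydroxylamine, in which O8 bridges N2 and C5 and neither of the two heteroatoms bears a formal charge. One bond is new on the product side: C5-O8 forms. One bond is gone: C3-N2 breaks. In the drawing, C5-C4 drops to a single bond and C4-C3 rises to a double bond. N2 holds four bonds on the left and three on the right, and O8 holds one bond on the left and two on the right. C3 is the methylene end of the alkene in the product, and C5 is a saturated carbon bonded to O8. Throughout this class one molecule becomes another; both reaction energies are taken between the reactant and the product, each at its lowest located minimum, the reactant side's energy being taken off the product side's; geometries, harmonic frequencies and energies are all computed at B3LYP-D3(BJ)/def2-SVP in the gas phase; the free energies refer to 298.15 K and to ideal gases at 1 atm each; by the entropy term is meant minus the temperature times the step's change of entropy: plus where entropy falls, minus where it rises. This step's reaction energy is -13.8 kcal/mol in electronic energy and -16.2 kcal/mol in free energy: a correction of -2.4 kcal/mol. This correction is made of -0.3 kcal/mol in zero-point energy and thermal enthalpy and -2.1 kcal/mol in the entropy term. For the 17,607 computed steps of whatever class in which one molecule becomes another, the largest with 26 non-hydrogen atoms, the median of the corrections is +0.1 kcal/mol and four in five fall between -1.6 kcal/mol and +3.1 kcal/mol; so the rule by the count of molecules reads, for a step of no known class: its electronic reaction energy unchanged, with 3.0 kcal/mol as the margin. -1.8 kcal/mol is the median correction of 91 counted steps of this one class; four in five of them lie from -2.5 kcal/mol to -1.0 kcal/mol; the step told here stands inside that range. On a further step of the class the estimate of the reaction energy in free energy is its electronic reaction energy less 1.8 kcal/mol, with a margin of 0.8 kcal/mol, that range's farthest reach from its median, which covers at least four in five of the counted steps; a margin here is on the correction alone, not on the reaction energy's own accuracy. Worked on this step, the rule by the count of molecules keeps -13.8 kcal/mol; the calculation has -16.2 kcal/mol; the two lie 2.4 kcal/mol apart, inside the count's margin of 3.0 kcal/mol. By the class's median, -13.8 kcal/mol less 1.8 kcal/mol, the estimate for this step is -15.6 kcal/mol: a gap of 0.6 kcal/mol to the computed -16.2 kcal/mol, inside the class's margin of 0.8 kcal/mol; of the two the class's rule lands nearer.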